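`Clc1ccc([C:3]#[N+:4][S-:9])cc1.N#CC[CH:6]=[CH2:1]`

The bonds at stake are C3-C6, S9-C1, C3-N4 and C6-C1, in `Clc1ccc([C:3]#[N+:4][S-:9])cc1.N#CC[CH:6]=[CH2:1]>>N#CC[C@H:6]1[C:3](c2ccc(Cl)cc2)=[N:4][S:9][CH2:1]1`. As drawn, from left to right, this step is a 1,3-dipolar cycloaddition of a nitrile sulfide to an alkene.

Which of the four are new, and which are there already? C3-C6 forms and S9-C1 forms; these are the two new bonds. C3-N4 is drawn as a triple bond on the left and as a double bond on the right. C6-C1 drops to a single bond. Every atom keeps the neighbours it has in the reactants, and the two new bonds join the two molecules at two places.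

What does the nitrile sulfide `[S-:9][N+:4]#[C:3]c1ccc(Cl)cc1` bring to the reacting atoms? C3 carries a para-chlorophenyl group, and its triple bond runs to N4. N4 bears a formal positive charge and is joined to S9, a terminal sulfur with a formal negative charge. C3 and S9 are the two ends of the chain of three atoms, and each end takes one new bond.

What does the alkene `[CH2:1]=[CH:6]CC#N` bring? Its double bond lies between C6 and C1. C1 is a methylene end with two hydrogens. C6 bears one hydrogen and a cyanomethyl group, and the cyano group stands outside the bonds that change. As drawn, C6 joins C3, the carbon with the aryl group, and C1 joins S9.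

What is new in the product `N#CC[C@@H:6]1[CH2:1][S:9][N:4]=[C:3]1c1ccc(Cl)cc1`? It has a five-membered ring of C3, N4, S9, C1 and C6, with sulfur and nitrogen as neighbours. C3 now bears the aryl group and a double bond to N4, C6 is a stereocentre, and the formal charges are gone.

On geometries from B3LYP-D3(BJ)/def2-SVP throughout: electronic energies in the gas phase, with barriers from the separated molecules. At B3LYP-D3(BJ)/def2-SVP this step's barrier is 4.9 kcal/mol, at B3LYP-D3(BJ)/def2-TZVP 7.5 kcal/mol: a move by +2.6 kcal/mol. For that change the class's median is +3.0 kcal/mol over 462 steps computed alike; eight of ten lie between +2.2 kcal/mol and +4.2 kcal/mol; this step lies inside that span. The barrier at B3LYP-D3(BJ)/def2-SVP with the class's median added came within 1.2 kcal/mol of the barrier at B3LYP-D3(BJ)/def2-TZVP in eight of ten or more of these steps: allow for as much on a next step of the class. This step's own sum, 7.9 kcal/mol, misses its barrier at B3LYP-D3(BJ)/def2-TZVP by 0.4 kcal/mol: within the allowance; with nothing added the two barriers lie 2.6 kcal/mol apart; this step is itself among the 462 steps counted.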